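Read as drawn, the step `COC[C@@]1(C)C[C@:2]2(C)[N:7]=[CH:5][C@H:9]1[N:1]=[N:6]2>>COC[C@@]1(C)C[C:2](C)=[N:7][CH:5]=[CH:9]1.[N:1]#[N:6]` puts a methyl group and a ring methylene on C2, and a single hydrogen on C9, next to the quaternary carbon that bears a methyl and a methoxymethyl group. C5 carries one hydrogen. In the reactant, C2 and C9 are the bridgeheads of a bicycle with three bridges: N6 and N1, joined by a double bond; N7 and C5, also joined by a double bond; and the two saturated carbons. The bonds C2-N6 and N1-C9 break, C2-N7 rises to a double bond, C9-C5 rises to a double bond, C5-N7 drops to a single bond, and N1 and N6 leave as `N#N`.

As drawn, from left to right, this step is a retro-Diels-Alder loss of dinitrogen from the bicyclic adduct of an azine and an alkene.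

The forecaster reasoned that the two bonds to the nitrogen bridge would stretch roughly in step, in one cyclic shift of electrons. The imine bridge should make this concerted path available and should lower the barrier relative to a saturated bicycle. The forecaster expected the transition state to recover part of the driving force early, and it expected a price for stretching the carbon-nitrogen bonds. The reaction energy should draw on the new triple bond of dinitrogen, on a conjugated ring and on the release of the bicyclic skeleton.

How high the saddle point stands is the first question to put to the calculation. What follows is electronic energy at ωB97M-V/def2-TZVP on geometries from B3LYP-D3(BJ)/def2-SVP in the gas phase wherever nothing else is named, with each barrier counted from the reactant at its lowest located minimum. The calculation arrives at a barrier in electronic energy above the reactant at its lowest located minimum at ωB97M-V/def2-TZVP//B3LYP-D3(BJ)/def2-SVP in the gas phase that comes to 11.9 kcal/mol. The blind forecast of 27.0 kcal/mol for the barrier in electronic energy above the reactant at its lowest located minimum at ωB97M-V/def2-TZVP//B3LYP-D3(BJ)/def2-SVP in the gas phase came out 15.1 kcal/mol too high.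

A second starting point is the minimum that lies at the reactant end of the path itself. That start yields a barrier in electronic energy above the minimum at the reactant end of the path at ωB97M-V/def2-TZVP//B3LYP-D3(BJ)/def2-SVP in the gas phase that comes to 11.3 kcal/mol.

The same geometries can also be taken to other levels of theory. The barrier in electronic energy above the reactant at its lowest located minimum in the gas phase, always with the saddle point and the minima on both sides as optimised at B3LYP-D3(BJ)/def2-SVP, comes to 8.2 kcal/mol at B3LYP-D3(BJ)/def2-SVP, 10.8 kcal/mol at M06-2X/6-311+G(d,p), 12.2 kcal/mol at ωB97X-D/6-311+G(d,p) and 11.9 kcal/mol at ωB97M-V/def2-TZVP. In one comparison, in electronic energy in the gas phase, the change from B3LYP-D3(BJ)/def2-SVP to M06-2X/6-311+G(d,p)//B3LYP-D3(BJ)/def2-SVP raises the barrier, counted from the reactant at its lowest located minimum, by 2.5 kcal/mol. In the other, in electronic energy in the gas phase, the change from B3LYP-D3(BJ)/def2-SVP to ωB97X-D/6-311+G(d,p)//B3LYP-D3(BJ)/def2-SVP raises the barrier, counted from the reactant at its lowest located minimum, by 4.0 kcal/mol.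

What remains is where the step leads: the six-membered ring `COC[C@]1(C)C=CN=C(C)C1` and dinitrogen. The calculation records a reaction energy of -37.1 kcal/mol in electronic energy between the minima at the two ends of the path at ωB97M-V/def2-TZVP//B3LYP-D3(BJ)/def2-SVP in the gas phase. Beside it stands a reaction energy of -34.8 kcal/mol in electronic energy between the minima at the two ends of the path at B3LYP-D3(BJ)/def2-SVP in the gas phase. The third figure is a reaction energy of -35.3 kcal/mol in electronic energy between the separate, relaxed molecules of the two sides at ωB97M-V/def2-TZVP//B3LYP-D3(BJ)/def2-SVP in the gas phase. For that quantity, the blind forecast of -52.0 kcal/mol for the reaction energy in electronic energy between the separate, relaxed molecules of the two sides at ωB97M-V/def2-TZVP//B3LYP-D3(BJ)/def2-SVP in the gas phase came out 16.7 kcal/mol too low.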